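In `Cc1oc[n:5][cH:2]1>>Cc1[o+]c[nH:5][c-:2]1`, where the N5-H2 bond has to be made and the C2-H2 bond broken, what does the step do to the molecule, and what barrier does it carry in two kinds of calculation and among the steps of its class?

In this step a hydrogen-nitrogen bond forms and a carbon-hydrogen bond breaks; the steps of its class, steps that start from one molecule, taken from two public data sets and computed anew, all share this pattern of bonds between the same elements. The sorting looks at the changing bonds and at which of them share an atom, at nothing beyond in the molecule; the members hold up to 9 non-hydrogen atoms.

The reactant, `Cc1[cH:2][n:5]co1`, is an oxazole with one methyl group: a five-membered ring of three carbons, one oxygen and one nitrogen. The ring oxygen and N5 are both bonded to a ring carbon that lies between them. C2 is bonded to N5 on one side and, on the other, to the ring carbon that bears the methyl group and closes the ring to the oxygen. H2 is the only hydrogen on C2, and N5 bears none as drawn. N5 and C2 are direct neighbours in the ring, so the hydrogen passes between two adjacent atoms. In the product, `Cc1[c-:2][nH:5]c[o+]1`, N5-H2 is the new bond; C2 is left with no hydrogen and a formal negative charge, and the ring oxygen bears a formal positive charge.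

Both barriers are electronic energies in the gas phase, counted from the minimum at the reactant end of the path, on geometries from B3LYP-D3(BJ)/def2-SVP. This step's barrier reads 90.9 kcal/mol at B3LYP/def2-SVP and 91.0 kcal/mol at B3LYP-D3(BJ)/def2-SVP, a move by +0.1 kcal/mol. Its class, 223 steps computed alike, has a median of -0.2 kcal/mol for that change, with eight of ten from -0.6 kcal/mol to +0.2 kcal/mol: this step lies inside that span. In the median the class hardly moves, by -0.2 kcal/mol: what matters is the allowance; for a next step computed alike expect the barrier at B3LYP-D3(BJ)/def2-SVP within 0.4 kcal/mol of its barrier at B3LYP/def2-SVP plus the class's median: it held in eight of ten or more of these steps. Left as it stands, this step's 90.9 kcal/mol at B3LYP/def2-SVP lies 0.1 kcal/mol from its barrier at B3LYP-D3(BJ)/def2-SVP; once the median is added the distance is 0.3 kcal/mol (the sum: 90.7 kcal/mol): within the allowance; on this step the median added makes the miss larger, not smaller. This step is one of the 223 steps counted.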